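Which bonds have to be made and which broken in `C/[CH:5]=[CH:7]/[CH:9]=[CH:2]/C#N.N#C[C:1]#[CH:3]>>C[C@@H:5]1[CH:7]=[CH:9][C@H:2](C#N)[C:1](C#N)=[CH:3]1`? As drawn, from left to right, this step is a Diels-Alder reaction with an alkyne as the dienophile. Two bonds have to be made, C5-C3 and C2-C1, and you will find none that has to be broken outright. Now look at the two molecules. What is `C/[CH:5]=[CH:7]/[CH:9]=[CH:2]/C#N`? It is the diene: two carbon-carbon double bonds, C5-C7 and C9-C2, joined through the single bond C7-C9. What sits at its ends? C5 carries a methyl group and one hydrogen, and C2 carries a cyano group and one hydrogen. And `[CH:3]#[C:1]C#N`? That is the alkyne: C1 and C3 are joined by a triple bond, C1 carries a cyano group, and C3 carries a hydrogen. Which end meets which? The new bonds join C2, the cyano end of the diene, to C1, the cyano end of the alkyne, and C5, the methyl end, to C3, the hydrogen end. What happens to the bonds already there? C5-C7 drops to a single bond. C9-C2 drops to a single bond. C7-C9 rises to a double bond. C3-C1, triple in the alkyne, drops to a double bond. At the saddle point the reacting atoms form a ring of six atoms. What is new in `C[C@@H:5]1[CH:7]=[CH:9][C@H:2](C#N)[C:1](C#N)=[CH:3]1`? It has a ring of six carbons, closed by the two new bonds. C5 now bears the methyl group and a hydrogen, C2 bears its cyano group and a hydrogen, and both are stereocentres as drawn, while C1 bears its cyano group and C3 its hydrogen on the ring's new double bond. Counted from the separated molecules: electronic energies, gas phase, geometries from B3LYP-D3(BJ)/def2-SVP throughout. From M06-2X/def2-TZVP to ωB97M-V/def2-TZVP this step's barrier goes from 22.5 kcal/mol to 23.1 kcal/mol: by +0.6 kcal/mol. The class's own record, 78 steps computed alike: a median move of +0.1 kcal/mol, eight of ten from -0.5 kcal/mol to +0.7 kcal/mol: this step lies inside that span. A small median move, +0.1 kcal/mol: what counts on a next step of this class computed alike is the allowance, 0.6 kcal/mol around the barrier at M06-2X/def2-TZVP with the median added: it held in eight of ten or more of these steps. This step's own sum, 22.6 kcal/mol, misses its barrier at ωB97M-V/def2-TZVP by 0.5 kcal/mol: within the allowance; with nothing added the two barriers lie 0.6 kcal/mol apart; this step is one of the 78 steps counted.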